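On seeing `N[CH:8]([CH:4]=O)[CH:7](O)[OH:2]` next to `N/[CH:8]=[CH:7]\O` and `O=[CH:4][OH:2]`, the forecaster pictured a hydroxyl oxygen handed across from one carbon to its neighbour but one. The drawn structures say what must happen. O2 sits on C7, the carbon that bears two hydroxyl groups. C4 is the aldehyde carbon, and both C4 and C7 hang on C8, which carries the amino group. C4-O2 forms, C8-C4 breaks, C7-O2 breaks, and C7-C8 rises to a double bond. The reacting atoms O2, C7, C8 and C4 close a ring of four.

What has to be known to name a barrier? The forecaster reasoned that so small a ring would align its orbitals poorly, so that the cost should be large. It argued that three features should soften the climb. The aldehyde carbon was expected to welcome the incoming oxygen. The remaining hydroxyl group on C7 was expected to steady positive character there as O2 leaves. The amino group on C8 was expected to feed the developing double bond.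

Where would the oxygen stand at the saddle point? The forecaster pictured it roughly midway between its two carbons, so that both of its bonds should be long. It guessed the breaking one would be the longer of the pair, since it thought the diol carbon should release its oxygen readily. How far along would the saddle point lie? The forecaster assumed products and reactant would lie close in energy, and it judged that all three bond changes would be partly advanced, so that the transition state should be central.

Now the geometry. The calculation starts from C7-O2 measuring 1.42 Å at the reactant end of the path and C8-C4 measuring 1.52 Å. At the saddle point it gives lengths of 1.56 Å for C4-O2 and 1.71 Å for C8-C4 and 2.11 Å for C7-O2 at the transition state. How much bonding do these distances carry? A convention is needed here: the bond orders are of Wiberg's kind, in the IAO basis and the charges are IAO charges, at B3LYP-D3(BJ)/def2-SVP. The calculation gives a C4-O2 bond order of 0.71 at the transition state and a C7-O2 bond order of 0.22. On the carbon skeleton, the bond order of C7-O2 at the transition state, 0.22, is smaller than that of C8-C4, 0.69. As a measure over the whole ring, on average the three forming and breaking bonds stand at 54% of their change in bond order at the transition state. As for the course of the path, along the path the bonds change in one stage.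

How high is the climb? The convention comes ahead of the number: unless something else is named, an energy here is an electronic energy at ωB97M-V/def2-TZVP on geometries from B3LYP-D3(BJ)/def2-SVP in the gas phase, and a barrier is counted from the minimum at the reactant end of the path. The calculation gives a barrier of 52.5 kcal/mol in electronic energy above the minimum at the reactant end of the path at ωB97M-V/def2-TZVP//B3LYP-D3(BJ)/def2-SVP in the gas phase. Across the step it gives a reaction energy of -1.1 kcal/mol in electronic energy between the minima at the two ends of the path at ωB97M-V/def2-TZVP//B3LYP-D3(BJ)/def2-SVP in the gas phase.

Guess by guess, then. On the climb, the blind forecast of 38.0 kcal/mol for the barrier in electronic energy above the minimum at the reactant end of the path at ωB97M-V/def2-TZVP//B3LYP-D3(BJ)/def2-SVP in the gas phase came out 14.5 kcal/mol too low. On the bond to the aldehyde carbon, the blind forecast of 1.85 Å for C4-O2 at the transition state came out 0.29 Å too long. On the bond to the diol carbon, the forecast of 1.95 Å for C7-O2 came out 0.16 Å too short. On the place of the saddle point, the blind forecast that the transition state would be central holds: the transition state is central.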